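`C[C:1]1(C)[CH:4]=[CH:5][C:8](c2ccc(C#N)cc2)=[CH:6][S:2]1`

Start with the groups, everyone: two methyl groups sit on C1, right beside sulfur, and a phenyl ring sits on C8, with a cyano group para to the carbon that joins it to C8, and you can read all of that from the reaction as drawn, `C[C:1]1(C)[CH:4]=[CH:5][C:8](c2ccc(C#N)cc2)=[CH:6][S:2]1>>C[C:1](C)=[CH:4]/[CH:5]=[C:8](/c1ccc(C#N)cc1)[CH:6]=[S:2]`. As drawn, from left to right, this step is a six-electron ring opening of a 2H-thiopyran, in which the bond from sulfur to the saturated ring carbon breaks, to an open-chain thiocarbonyl compound with a cis middle double bond. What is the reactant? It is a six-membered ring of five carbons and one sulfur, with two double bonds inside it. How is that ring joined up? S2 is bonded to C1 and to C6, and from C1 the ring runs through C4, C5 and C8 back to C6. The double bonds lie between C4 and C5 and between C8 and C6, and a single bond links C5 to C8. C1 is the saturated carbon, and it carries no hydrogen. C4, C5 and C6 each bear one hydrogen, C8 bears none, and sulfur carries no group beyond its two ring bonds. Which bond breaks? S2-C1 breaks, and the ring opens there. What becomes of the double bonds? C4-C5 drops to a single bond, and C8-C6 drops to a single bond. C1-C4 rises to a double bond, C5-C8 rises to a double bond, and S2-C6 rises to a double bond. And what is new in the product? An open chain: S2 is now a chain end bonded to C6 alone, and C1, at the other end, is a double-bonded carbon with a pair of methyl groups. The two barriers told here count from the reactant at its lowest located minimum; in this class one molecule passes through the saddle point; all at B3LYP-D3(BJ)/def2-SVP, geometries and harmonic frequencies too, as an ideal gas at 298.15 K and 1 atm. A Gibbs free energy of activation adds to the electronic barrier the changes in zero-point energy, thermal enthalpy and, times minus the temperature, entropy. This step has an electronic barrier of 23.9 kcal/mol; in free energy it stands at 22.1 kcal/mol: a correction of -1.8 kcal/mol. -0.3 kcal/mol is the entropy term by itself: translation and nearly all rotation of the single molecule carry through to the saddle point unchanged. In the 53 steps counted for this class the median correction is -1.6 kcal/mol, four in five from -2.2 kcal/mol to -1.4 kcal/mol; this step's correction lies inside that range. An estimate for a further step of the class: its electronic barrier with 1.6 kcal/mol taken off, give or take 0.6 kcal/mol; at least four counted steps in five bear that out. 23.9 kcal/mol less 1.6 kcal/mol leaves 22.3 kcal/mol; computed: 22.1 kcal/mol; the gap, 0.2 kcal/mol, lies inside the margin. With the geometries unchanged, a better level, ωB97M-V/def2-TZVP, gives this step an electronic barrier of 31.8 kcal/mol.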